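Start with what sits where in the drawing: `COC[C:4]1=[CH:3][C@@H:8]([Si:6](C)(C)C)[CH:1]=[CH:7]1>>COC[C:4]1=[CH:7][C@H:1]([Si:6](C)(C)C)[CH:8]=[CH:3]1`. The reactant is a five-membered carbon ring with a methoxymethyl group on C4 and a trimethylsilyl group on C8. C8 also carries one hydrogen, and it is the one ring carbon with four single bonds. Si6 is the silicon of that group, and besides C8 it holds its three methyl groups. The ring neighbours of C8 are C3 and C1, and each of these carries one hydrogen. C3 is double-bonded to C4. C1 is double-bonded to C7, which also carries one hydrogen and closes the ring back to C4. The methoxymethyl group stands two ring bonds away from C8, reached through C3. As drawn, from left to right, this step is a [1,5]-sigmatropic shift of a silyl group around a cyclopentadiene ring. Si6-C8 breaks and Si6-C1 forms, and the silyl group ends up on the neighbouring ring carbon. The two double bonds of the ring change places in the same step: C8-C3 rises to a double bond and C7-C4 rises to a double bond, and C1-C7 drops to a single bond and C4-C3 drops to a single bond. The hydrogens on C8, C1, C3 and C7 each stay on their carbons. The product has C1 as the ring carbon with four single bonds, holding Si6 and one hydrogen, and C4 with its methoxymethyl group is now double-bonded to C7. Read without labels, the two plain structures have the same connections and differ in the mark at the silyl-bearing carbon: the product is the mirror image of the reactant. The geometries come from B3LYP-D3(BJ)/def2-SVP; the barriers, electronic energies in the gas phase, count from the reactant at its lowest located minimum. The barrier of this step: 14.8 kcal/mol at B3LYP/def2-SVP; 15.0 kcal/mol at B3LYP-D3(BJ)/def2-SVP; the move, +0.2 kcal/mol. The 212 steps of its class computed alike show -0.4 kcal/mol in the median for that change, eight of ten between -1.1 kcal/mol and +0.4 kcal/mol: this step lies inside that span. A small median move, -0.4 kcal/mol: on a next step of this class computed alike allow for 0.8 kcal/mol around the barrier at B3LYP/def2-SVP with the median added: so near the sum came to the barrier at B3LYP-D3(BJ)/def2-SVP in eight of ten or more of these steps. This step's own sum, 14.4 kcal/mol, misses its barrier at B3LYP-D3(BJ)/def2-SVP by 0.6 kcal/mol: within the allowance.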